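The bonds to be made and broken stand between the named atoms of `C[C:5](C)=[NH+:2][CH-:4]N.C[CH2:9]O>>C[CH:5](C)[NH:2][CH:4](N)[CH:9](C)O`. A carbon-carbon bond forms, a carbon-hydrogen bond forms, a carbon-hydrogen bond breaks and a carbon-nitrogen double bond becomes a single bond: this step and the other members of its class, steps that start from two molecules, taken from a public data set and computed anew, share this pattern of bonds. The class takes in which changing bonds share an atom and leaves out all else in a structure; in size the members go up to 10 non-hydrogen atoms.

C4-C9 forms, C5-H9 forms, C9-H9 breaks and C5-N2 drops to a single bond. The partner that supplies C4 and C5 is a neutral molecule built on a chain of three heavy atoms with separated formal charges. C5 carries two methyl groups and is doubly bonded to N2. N2 carries one hydrogen and the formal positive charge. C4, bonded to N2, carries one hydrogen, an amino group and the formal negative charge. The partner that supplies C9 and H9 is ethanol: C9 is the carbon bearing the hydroxyl group, and it also carries a methyl group, H9 and one further hydrogen. H9 is the hydrogen that passes from C9 to C5, from one molecule to the other. In the product, a single molecule with both formal charges gone, N2 is a neutral amine nitrogen with one hydrogen, C5 bears the former H9, and the new C4-C9 bond links the carbon bearing the amino group to the carbon bearing the hydroxyl group.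

Barriers from the separated molecules, in electronic energy, in the gas phase, on geometries optimised at B3LYP-D3(BJ)/def2-SVP. Between M06-2X/def2-TZVP and ωB97M-V/def2-TZVP this step's barrier moves by -2.1 kcal/mol: from 32.4 kcal/mol to 30.3 kcal/mol. The 78 steps of its class computed alike show -1.2 kcal/mol in the median for that change, eight of ten between -1.8 kcal/mol and -0.5 kcal/mol: this step lies under the lower end of that span. For a next step computed alike expect the barrier at ωB97M-V/def2-TZVP within 0.7 kcal/mol of its barrier at M06-2X/def2-TZVP plus the class's median: in the class itself that held for eight of ten or more of the steps. With nothing added this step's barriers at M06-2X/def2-TZVP and at ωB97M-V/def2-TZVP lie 2.1 kcal/mol apart; with the median added the sum reads 31.2 kcal/mol and misses by 0.9 kcal/mol: outside the allowance. This step is itself among the 78 steps counted.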